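The forecaster's first thought, on seeing `[H]/[N:4]=[CH:9]/[CH2:2][C:3](N)=O` next to `N[C:3](=O)[NH:4][CH:9]=[CH2:2]`, is that we should read this as the carbamoyl group shifting from carbon to the imine nitrogen. Let us put the bonds on the board ourselves. C2-C3 breaks and C3-N4 forms. C2-C9 rises to a double bond, and C9-N4 drops to a single bond. At the transition state the reacting atoms C2, C9, N4 and C3 form a ring of four atoms.

Now the reasoning toward the barrier. The forecaster argued that such a shift of a saturated carbon would be very costly. It reasoned that a carbonyl carbon has a low empty orbital, and that the lone pair on the nitrogen could attack it. The forecaster pictured the transition state as an addition of the nitrogen to the carbonyl carbon, with the methylene carbon expected to leave as the end of an enamine-like fragment. That should bring the cost down. The forecaster thought that the amino group on the carbonyl carbon would push the other way, since it should make that carbon a poorer target for attack. The small ring was expected to add to the cost as well.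

On geometry, the forecaster reasoned that the small ring would keep both partial bonds fairly short. It thought that both bonds would be about equally removed from their bonded lengths, with the migrating carbon expected to be close to tetrahedral and gripped from both sides. The forecaster judged that the product would be only moderately favoured, and so it concluded that the transition state would be central.

The RGD1 data set reports no path followed from this saddle point at a DFT level; it assigned the saddle point to this reaction with a trained classifier. The saddle point and the energies are the set's: electronic energies at B3LYP-D3/TZVP in the gas phase, each side as the set optimised it. Ours, at B3LYP-D3(BJ)/def2-SVP on the set's geometries, are the bond orders (Wiberg, IAO basis) and the IAO charges.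

We begin with the geometry of the four-membered ring. For the new bond the optimised saddle point has C3-N4 at 1.67 Å at the transition state, and the forecast of 1.75 Å for C3-N4 came out 0.08 Å too long, which counts as a hit. The bond that breaks is next on the board: we read C2-C3 at 2.01 Å. The forecast of 1.85 Å for C2-C3 came out 0.16 Å too short.

How far have the bond orders come? We find a C3-N4 bond order of 0.63 and a C2-C3 bond order of 0.49. In shares, C3-N4 has made 57% of its change in bond order, and C2-C3 has made 50% of its change in bond order. The two flanking bonds of the ring show a C2-C9 bond order of 1.20 and a C9-N4 bond order of 1.70. Averaged, the two forming and breaking bonds have made 54% of their change in bond order on average. On the position of the saddle point, the blind forecast that the transition state would be central holds: the saddle point is central.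

That leaves the energies. Between the two sides the calculation finds a reaction energy that comes to -7.0 kcal/mol. For the way back we have a reverse barrier above the product that comes to 66.3 kcal/mol. In the forward direction we write down a barrier above the reactant that comes to 59.3 kcal/mol, and the blind forecast of 50.0 kcal/mol for the barrier came out 9.3 kcal/mol too low.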